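`[H]/[O+]=[C-:1]/[N:2](N)[C:9](=C)O`

One group is changed and nothing else: N2 bears an amino group in `[H]/[O+]=[C-:1]/[N:2](N)[C:9](=C)O` and a methyl group in `[H]/[O+]=[C-:1]/[N:2](C)[C:9](=C)O`. Where does that group sit relative to the reacting atoms? It sits directly on one of them. N2 is bonded to C1 and to C9 in the reactant, and in the step written as `[H]/[O+]=[C-:1]/[N:2](N)[C:9](=C)O>>C=[C:9](O)/[C:1](O)=[N:2]/N` the bond C9-N2 breaks while the new bond C1-C9 forms. The carbon C9, with its hydroxyl group and its methylene end, moves from nitrogen to the neighbouring carbon, and the reacting atoms C1, N2 and C9 make a ring of three atoms at the transition state. The methyl member is drawn in the same way, `[H]/[O+]=[C-:1]/[N:2](C)[C:9](=C)O>>C=[C:9](O)/[C:1](O)=[N:2]/C`.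

What has to be known? How high is each barrier, and does the group on N2 change it? How do the two bonds stand at each saddle point? Where does each step end?

An energy needs its convention before it is quoted: the level is ωB97M-V/def2-TZVP//B3LYP-D3(BJ)/def2-SVP in the gas phase and the energies are given in electronic energy, unless something else is named; a barrier is counted from the minimum at the reactant end of the path. With that settled, the calculation finds that from the methyl member to the amino member the barrier in electronic energy above the minimum at the reactant end of the path at ωB97M-V/def2-TZVP//B3LYP-D3(BJ)/def2-SVP in the gas phase goes down by 8.0 kcal/mol, from 48.9 kcal/mol to 40.9 kcal/mol.

The varied group stands on N2. The bond to ask about next is C9-N2, the one that this atom gives up. In the optimised structures, C9-N2 at the transition state of the methyl member, 1.66 Å, and that bond at the transition state of the amino member, 1.64 Å, are about the same. The other bond of the ring is C1-C9, at the carbon beside N2. Here C1-C9 at the transition state of the amino member, 1.73 Å, is longer than that bond at the transition state of the methyl member, 1.60 Å.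

A length alone leaves open how far a bond has changed, and for that a measure must be named: the bond orders are of Wiberg's kind, in the IAO basis, at B3LYP-D3(BJ)/def2-SVP. By that measure, the mean share of their change in bond order that the two forming and breaking bonds have made at the transition state of the methyl member, 57%, is larger than that at the transition state of the amino member, 45%. As to the place of the saddle point on the path, the transition state is central in both members. Which of the two bonds has come further? For one member there is an answer: at the transition state of the methyl member, C9-N2 is less advanced than C1-C9. How evenly do the two bonds change? On this count, the synchronicity at the transition state of the methyl member, 0.76, is smaller than that at the transition state of the amino member, 0.84.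

Where does each step end? The products keep the varied group on N2, now doubly bonded to C1, whose bond to oxygen has dropped from double to single as drawn, and the reaction energy in electronic energy between the minima at the two ends of the path at ωB97M-V/def2-TZVP//B3LYP-D3(BJ)/def2-SVP in the gas phase for the amino member, -29.2 kcal/mol, is lower than that for the methyl member, -25.1 kcal/mol.

And the C1-C9 distance at the transition state, set beside the barrier?

In this pair the lower barrier in electronic energy above the minimum at the reactant end of the path at ωB97M-V/def2-TZVP//B3LYP-D3(BJ)/def2-SVP in the gas phase goes with the longer C1-C9 distance at the transition state.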